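What is drawn here? The reactant is `C=[CH:3]/[N:7]=[C:4](/N)[NH:2]N`. C4 is the centre. It carries three nitrogens: an amino group, N2 of the hydrazine unit, and N7 through a double bond. N7 carries a vinyl group through C3. N2 has a terminal amino group of its own. The methylene end of the vinyl group gets its label in the other drawing of the same molecule, `N/[C:4](=N/[CH:3]=[CH2:8])[NH:2]N`, where it is C8. Between C4 and C3 stands one nitrogen. Between N2 and C3 stand two atoms, C4 and N7. I keep those positions in mind.

Now the fork. I write channel 2 down: `C=[CH:3]/[N:7]=[C:4](/N)[NH:2]N>>N[C:4]#[N:7].C=[CH:3][NH:2]N`. N2-C3 forms. C3-N7 breaks. N2-C4 breaks. C4-N7 is drawn double in the reactant and triple in the product. The product side has two molecules, `[N:7]#[C:4]N` and `C=[CH:3][NH:2]N`. At the saddle point of this channel the reacting atoms form a ring of four atoms: N2, C3, N7 and C4.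

Then channel 1: `N/[C:4](=N/[CH:3]=[CH2:8])[NH:2]N>>N[C:4]1=N[CH:3]1[CH2:8][NH:2]N`. N2-C4 breaks here too. N2-C8 forms, C4-C3 forms, and C3-C8 drops to a single bond. The product `N[NH:2][CH2:8][CH:3]1N=[C:4]1N` is one molecule with a ring of three atoms, and a carbon-nitrogen double bond stands inside that ring. The saddle point of this channel also has a ring of four reacting atoms: N2, C4, C3 and C8. That settles the bookkeeping. Both channels lose N2-C4, and they part over what N2 binds next.

What would one expect from these structures alone? The forecaster reasoned that channel 2 would give a very comfortable fragment with a triple bond. It thought that this triple bond would repay much of the cost of the four-centre exchange. The forecaster argued that channel 1 would have to build a small ring holding a double bond. It reasoned that this ring and the shift of a nitrogen across two carbons would put that saddle point well above the other. The forecaster expected that channel 2 would have the lower barrier. It also guessed a figure for the gap.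

What follows is electronic energy at B3LYP-D3/TZVP in the gas phase wherever nothing else is named, with each barrier counted from the reactant as the data set optimised it on its own. The energies are the RGD1 data set's own, at B3LYP-D3/TZVP; the set assigned each saddle point to its reaction with a trained classifier and reports no path followed from any of them at a DFT level; bond orders and charges are ours, at B3LYP-D3(BJ)/def2-SVP on the data set's geometries.

On the two barriers: the blind forecast that channel 2 would have the lower barrier holds: the barrier in electronic energy at B3LYP-D3/TZVP in the gas phase (above the reactant as the data set optimised it on its own) on channel 1, 98.4 kcal/mol, is higher than that on channel 2, 81.2 kcal/mol. The blind forecast of 15.0 kcal/mol for the gap by which channel 2 would lie below the other, both barriers taken in electronic energy at B3LYP-D3/TZVP in the gas phase (above the reactant as the data set optimised it on its own), came out 2.2 kcal/mol too small. I write the result down plainly: channel 2 has the lower barrier of the two channels told here, and in the calculation the barrier in electronic energy at B3LYP-D3/TZVP in the gas phase (above the reactant as the data set optimised it on its own) of channel 2 lies 17.2 kcal/mol below that of channel 1.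

Next I look at the two product sides: the reaction energy in electronic energy at B3LYP-D3/TZVP in the gas phase (between the molecules of the two sides, each as the data set optimised it on its own) on channel 1, 31.7 kcal/mol, is higher than that on channel 2, 21.7 kcal/mol.

Now I go inside the saddle points. The charges are IAO charges and the bond orders are of Wiberg's kind, in the IAO basis, at B3LYP-D3(BJ)/def2-SVP on the data set's geometries. Where does each one sit? The transition state is central in both channels.

I take channel 2: N2-C3 stands at 63% of its change in bond order at the transition state of channel 2, C3-N7 stands at 55% of its change in bond order, and N2-C4 stands at 27% of its change in bond order. Set against each other, at the transition state of channel 2, N2-C4 is less advanced than N2-C3, and C3-N7 is further along than N2-C4 at the transition state of channel 2.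

I turn to channel 1: C4-C3 stands at 59% of its change in bond order at the transition state of channel 1, N2-C8 stands at 49% of its change in bond order, and N2-C4 stands at 38% of its change in bond order.

I read the charges on two of the atoms that both channels name. On C4 the calculation has a charge of 0.27 e on C4 at the transition state of channel 2 beside a charge of 0.34 e on C4 at the transition state of channel 1. On N2 it has a charge of -0.08 e on N2 at the transition state of channel 2 beside a charge of -0.24 e on N2 at the transition state of channel 1.

Now the two channels side by side: the share of its change in bond order that N2-C4 has made at the transition state of channel 1, 38%, is larger than that at the transition state of channel 2, 27%. Does the share of N2-C4 go along with the barrier in this pair?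

In this pair the lower barrier in electronic energy at B3LYP-D3/TZVP in the gas phase goes with the smaller share of its change in bond order that N2-C4 has made at the transition state.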